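Let us begin with what we can read off the board. Two dienes, `[CH2:5]=[CH:6][C:4](=[CH2:7])CC` and `[CH2:5]=[CH:6][C:4](=[CH2:7])S(C)(=O)=O`, meet the same partner, `O=C/[CH:2]=[CH:8]/Cl`, whose C2 bears the aldehyde group and whose C8 bears the chlorine. The dienes differ in one group on C4: ethyl in one member, methylsulfonyl in the other. Written out with labels, the ethyl member is `CC[C:4]([CH:6]=[CH2:5])=[CH2:7].O=C/[CH:2]=[CH:8]/Cl>>CC[C:4]1=[CH:6][CH2:5][C@@H:8](Cl)[C@H:2](C=O)[CH2:7]1`. Two bonds form, C5-C8 and C7-C2, and they close a six-membered ring. C4 forms neither of the new bonds. It stands next to C7 and two bonds from C5, and C6-C4 rises to a double bond, while C4-C7, C5-C6 and C2-C8 drop to single bonds.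

What should the group do to the barrier? The forecaster reasoned that the aldehyde and the chlorine made the partner strongly electron-poor. The forecaster argued that the barrier would depend on how the group on C4 shifted electron density in the diene. The ethyl group was expected to act as a donor and to bring the diene's occupied level closer to the partner's empty level. The methylsulfonyl group should pull density out of the diene and widen that gap. The forecaster concluded that the ethyl member would have the lower barrier, and it guessed a size for the difference.

What follows is electronic energy at ωB97M-V/def2-TZVP on geometries from B3LYP-D3(BJ)/def2-SVP in the gas phase wherever nothing else is named, with each barrier counted from the separated molecules. The members are compared by their exo transition states, and the endo ones are left out. The blind forecast that the ethyl member would have the lower barrier does not hold: the barrier in electronic energy above the separated molecules at ωB97M-V/def2-TZVP//B3LYP-D3(BJ)/def2-SVP in the gas phase for the methylsulfonyl member, 16.5 kcal/mol, is lower than that for the ethyl member, 18.2 kcal/mol. As for the size of the gap, the blind forecast of 3.0 kcal/mol for the gap by which the ethyl member would lie below the other, both barriers taken in electronic energy above the separated molecules at ωB97M-V/def2-TZVP//B3LYP-D3(BJ)/def2-SVP in the gas phase, came out 4.7 kcal/mol too large. On the board, the barrier in electronic energy above the separated molecules at ωB97M-V/def2-TZVP//B3LYP-D3(BJ)/def2-SVP in the gas phase of the methylsulfonyl member lies 1.7 kcal/mol below that of the ethyl member.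

Now we go to the transition states, one bond at a time. C7 is the neighbour of C4, and the bond to ask about is C7-C2. C7-C2 at the transition state of the methylsulfonyl member, 2.44 Å, is shorter than that bond at the transition state of the ethyl member, 2.49 Å. The other forming bond is C5-C8, and each member has its own pair of distances to set side by side. C7-C2 at the transition state of the ethyl member, 2.49 Å, is longer than C5-C8, 2.09 Å, and C5-C8 at the transition state of the methylsulfonyl member, 2.12 Å, is shorter than C7-C2, 2.44 Å.

The bond orders are of Wiberg's kind, in the IAO basis, at B3LYP-D3(BJ)/def2-SVP. How far have these bonds come? Taking the ethyl member on its own, C5-C8 is further along than C7-C2 at the transition state of the ethyl member. Setting the members side by side, the mean share of their change in bond order that the two forming bonds have made at the transition state of the ethyl member, 34%, and that at the transition state of the methylsulfonyl member, 34%, are about the same. The transition state is early in both members. How evenly do the bonds change? The synchronicity at the transition state of the ethyl member, 0.75, is smaller than that at the transition state of the methylsulfonyl member, 0.81.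

Where does the step end? The reaction energy in electronic energy between the separate, relaxed molecules of the two sides at ωB97M-V/def2-TZVP//B3LYP-D3(BJ)/def2-SVP in the gas phase for the methylsulfonyl member, -51.5 kcal/mol, is lower than that for the ethyl member, -48.2 kcal/mol. Finally, the barrier in electronic energy above the separated molecules at B3LYP-D3(BJ)/def2-SVP in the gas phase for the ethyl member, 10.2 kcal/mol, and that for the methylsulfonyl member, 9.3 kcal/mol, are about the same.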